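Which groups sit on the reacting atoms of `C[S:9][O:4][C@H:7](C)[C:2]#[C:6]c1ccc(C(F)(F)F)cc1>>C[S@@:9](=[O:4])[C:6](c1ccc(C(F)(F)F)cc1)=[C:2]=[CH:7]C`? C7 carries a methyl group and a hydrogen, C6 carries the aryl ring with its trifluoromethyl group, and S9 carries a methyl group. O4 links S9 to C7, and C2 and C6 are the two alkyne carbons.

Which bonds have to change? C6-S9 forms, and C7-O4 breaks. In the drawn product, C2-C7 and O4-S9 rise to double bonds, and C2-C6 drops from a triple to a double bond. S9, O4, C7, C2 and C6 make up the ring of five atoms at the transition state.

As drawn, from left to right, this step is a [2,3]-sigmatropic rearrangement of a propargylic sulfenate to an allenyl sulfoxide.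

What could be said from the drawing alone? The forecaster pictured one concerted shift with no intermediate. It reasoned that the electron-poor aryl ring would welcome the sulfur at C6. It reasoned that this help should keep the barrier in check. The forecaster argued that a fragile sulfur-oxygen single bond would trade for the strongly polarised sulfinyl linkage. The allene should give back a little of that gain. The forecaster concluded that the pull of sulfoxide formation should make the reaction strongly downhill.

A sceptic asks for the terms of any number: what follows is electronic energy at ωB97M-V/def2-TZVP on geometries from B3LYP-D3(BJ)/def2-SVP in the gas phase, with each barrier counted from the reactant at its lowest located minimum, wherever nothing else is named.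

How high is the climb, then? The step has a barrier that comes to 21.3 kcal/mol in electronic energy above the reactant at its lowest located minimum at ωB97M-V/def2-TZVP//B3LYP-D3(BJ)/def2-SVP in the gas phase. As for this height, the blind forecast of 21.0 kcal/mol for the barrier in electronic energy above the reactant at its lowest located minimum at ωB97M-V/def2-TZVP//B3LYP-D3(BJ)/def2-SVP in the gas phase turned out 0.3 kcal/mol too low, which counts as a hit.

That is still a bare electronic energy. What does zero-point energy do to it? The step now shows a barrier that comes to 19.8 kcal/mol in electronic energy with zero-point energy above the reactant at its lowest located minimum at ωB97M-V/def2-TZVP//B3LYP-D3(BJ)/def2-SVP in the gas phase. Enthalpy brings a barrier that comes to 19.6 kcal/mol in enthalpy above the reactant at its lowest located minimum at ωB97M-V/def2-TZVP//B3LYP-D3(BJ)/def2-SVP in the gas phase. Free energy is the next kind to ask for, and the saddle point stands at a barrier that comes to 21.3 kcal/mol in free energy (harmonic, 1 atm) above the reactant at its lowest located minimum at ωB97M-V/def2-TZVP//B3LYP-D3(BJ)/def2-SVP in the gas phase. Handling the low modes after Grimme yields a barrier that comes to 20.5 kcal/mol in free energy (low modes after Grimme, 1 atm) above the reactant at its lowest located minimum at ωB97M-V/def2-TZVP//B3LYP-D3(BJ)/def2-SVP in the gas phase.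

The standard state of a free energy for dissolved species is a fixed reference concentration, here the molar scale in place of a gas pressure. On that scale the step has a barrier that comes to 21.3 kcal/mol in free energy (harmonic, 1 M) above the reactant at its lowest located minimum at ωB97M-V/def2-TZVP//B3LYP-D3(BJ)/def2-SVP in the gas phase. With the low modes treated after Grimme, the saddle point stands at a barrier that comes to 20.5 kcal/mol in free energy (low modes after Grimme, 1 M) above the reactant at its lowest located minimum at ωB97M-V/def2-TZVP//B3LYP-D3(BJ)/def2-SVP in the gas phase.

Does the answer depend on the method? With the saddle point and the minima on both sides kept as optimised at B3LYP-D3(BJ)/def2-SVP, the barrier in electronic energy above the reactant at its lowest located minimum in the gas phase comes to 19.9 kcal/mol at B3LYP-D3(BJ)/def2-SVP, 14.7 kcal/mol at B3LYP-D3(BJ)/def2-TZVP, 26.0 kcal/mol at M06-2X/6-311+G(d,p), 23.5 kcal/mol at M06-2X/def2-TZVP and 21.3 kcal/mol at ωB97M-V/def2-TZVP. What does each change do on its own? Keeping the functional, in electronic energy in the gas phase, the change from B3LYP-D3(BJ)/def2-SVP to B3LYP-D3(BJ)/def2-TZVP//B3LYP-D3(BJ)/def2-SVP lowers the barrier, counted from the reactant at its lowest located minimum, by 5.2 kcal/mol. Changing the functional, in electronic energy in the gas phase, the change from B3LYP-D3(BJ)/def2-SVP to M06-2X/6-311+G(d,p)//B3LYP-D3(BJ)/def2-SVP raises the barrier, counted from the reactant at its lowest located minimum, by 6.1 kcal/mol. With the other basis set, in electronic energy in the gas phase, the change from B3LYP-D3(BJ)/def2-SVP to M06-2X/def2-TZVP//B3LYP-D3(BJ)/def2-SVP raises the barrier, counted from the reactant at its lowest located minimum, by 3.6 kcal/mol.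

Where does the step lead? The path has a reaction energy that comes to 7.7 kcal/mol in electronic energy between the minima at the two ends of the path at B3LYP-D3(BJ)/def2-SVP in the gas phase. The same path shows a reaction energy that comes to -1.1 kcal/mol in electronic energy between the minima at the two ends of the path at ωB97M-V/def2-TZVP//B3LYP-D3(BJ)/def2-SVP in the gas phase. A separate count yields a reaction energy that comes to -1.1 kcal/mol in electronic energy between the reactant and the product, each at its lowest located minimum at ωB97M-V/def2-TZVP//B3LYP-D3(BJ)/def2-SVP in the gas phase. The blind forecast of -26.0 kcal/mol for the reaction energy in electronic energy between the reactant and the product, each at its lowest located minimum at ωB97M-V/def2-TZVP//B3LYP-D3(BJ)/def2-SVP in the gas phase turned out 24.9 kcal/mol too low.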